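`N(C(=O)Nc1cccc(c1)Oc1c2[nH]c(=O)[nH]c2ccc1)(c1n(nc(C(F)(F)F)[c:8]1)-c1ccc(cc1)C)C[CH:6]=[CH2:2]`

What does it take to join C2 to C8 in this reaction: `N(C(=O)Nc1cccc(c1)Oc1c2[nH]c(=O)[nH]c2ccc1)(c1n(nc(C(F)(F)F)[c:8]1)-c1ccc(cc1)C)C[CH:6]=[CH2:2]>>n1(c2N(C(=O)Nc3cc(ccc3)Oc3c4[nH]c(=O)[nH]c4ccc3)C[CH:6][CH2:2][c:8]2c(n1)C(F)(F)F)-c1ccc(cc1)C`? What happens here is a closure of a six-membered ring by an aryl radical on an allyl group. Read the drawing now. In the reactant, C8 is the carbon of the pyrazole ring that carries the open valence and bears no hydrogen. One neighbour of C8 bears the trifluoromethyl group; the other neighbour bears the urea nitrogen. That nitrogen also carries the allyl group, whose methylene is bonded to C6, and C6 is double-bonded to the terminal carbon C2. The new bond C2-C8 forms, and C2-C6 drops to a single bond. In the product the open valence sits on C6.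

The drawing gives connections only; distances have to come from the calculation. How far apart are C2 and C8 in the transition structure? Has the double bond between C2 and C6 stretched there? A sceptic needs yardsticks to judge either length. The double bond comes with C2-C6 of length 1.32 Å at the path's start. The calculation gives C2-C8 measuring 2.43 Å at the saddle, beside C2-C6 of length 1.34 Å at the transition state. The yardstick on the other side is C2-C8 measuring 1.50 Å at the end of the path, with C2-C6 of length 1.49 Å at the path's end.

The question at the top asks for an energy. For that question, the measure is gas-phase electronic energy, from the reactant-side minimum. Energies and coordinates stem from a neural network potential, OrbMol v2. How high is the climb to the saddle point? The computation returns a barrier of 2.1 kcal/mol. And how do the two sides of the step compare? This ring closure comes out with a reaction energy that comes to -46.4 kcal/mol between the minima at either end. The path started from one initial conformer. The potential imitates ωB97M-V with def2-TZVPD.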